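`N#C[C:9]#[N+:2][O-:8].O=S(=O)(c1ccc(Cl)cc1)[C:1]#[N:4]`

Let us start with the ring of five atoms on the board, in which the bonds change: C9, N2, O8, C1 and N4. Here is the step as drawn: `N#C[C:9]#[N+:2][O-:8].O=S(=O)(c1ccc(Cl)cc1)[C:1]#[N:4]>>N#C[c:9]1[n:2][o:8][c:1](S(=O)(=O)c2ccc(Cl)cc2)[n:4]1`. As drawn, from left to right, this step is a 1,3-dipolar cycloaddition of a nitrile oxide to a cyano group. In the left-hand partner, C9 bears a cyano group and is joined to N2, and N2 to O8. In the right-hand partner, C1 bears the sulfonyl group with its chlorophenyl ring and is joined to N4. Two bonds form, C9-N4 and O8-C1, and N2 stays between C9 and O8 in the new ring.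

How high is the barrier to this closure? And when we say "the barrier", which number do we mean, and counted from where? We fix the setting, unless another is named: electronic energy, ωB97M-V/def2-TZVP//B3LYP-D3(BJ)/def2-SVP, the gas phase, with a barrier measured from the separated molecules. For the saddle point, the calculation finds a 13.8 kcal/mol barrier at ωB97M-V/def2-TZVP//B3LYP-D3(BJ)/def2-SVP in the gas phase, in electronic energy, above the separated molecules.

Now we go through the kinds of energy, one term at a time. With zero-point energy, we write a 13.8 kcal/mol barrier at ωB97M-V/def2-TZVP//B3LYP-D3(BJ)/def2-SVP in the gas phase, in electronic energy with zero-point energy, above the separated molecules. Enthalpy comes next, as a 13.4 kcal/mol barrier at ωB97M-V/def2-TZVP//B3LYP-D3(BJ)/def2-SVP in the gas phase, in enthalpy, above the separated molecules. For free energy, the board carries a 24.7 kcal/mol barrier at ωB97M-V/def2-TZVP//B3LYP-D3(BJ)/def2-SVP in the gas phase, in free energy (harmonic, 1 atm), above the separated molecules. The treatment of low modes after Grimme places the entropy of each vibration between that of a harmonic oscillator and that of a free rotor, closer to the rotor the softer the vibration, while zero-point energy and enthalpy stay harmonic. With that treatment, we reach a 25.8 kcal/mol barrier at ωB97M-V/def2-TZVP//B3LYP-D3(BJ)/def2-SVP in the gas phase, in free energy (low modes after Grimme, 1 atm), above the separated molecules. The standard state is the last term on our list. Changing it, we write a 22.8 kcal/mol barrier at ωB97M-V/def2-TZVP//B3LYP-D3(BJ)/def2-SVP in the gas phase, in free energy (harmonic, 1 M), above the separated molecules. Its low-mode counterpart is a 23.9 kcal/mol barrier at ωB97M-V/def2-TZVP//B3LYP-D3(BJ)/def2-SVP in the gas phase, in free energy (low modes after Grimme, 1 M), above the separated molecules.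

So far, every count has started from the separated molecules. The two partners also form a complex, and that gives us a second zero. From there, the same saddle point stands at an 18.3 kcal/mol barrier at ωB97M-V/def2-TZVP//B3LYP-D3(BJ)/def2-SVP in the gas phase, in electronic energy, above the complex of the two partners. How far apart do the two zeros lie? Counted from the complex of the two partners the barrier in electronic energy at B3LYP-D3(BJ)/def2-SVP in the gas phase is 5.8 kcal/mol higher than counted from the separated molecules. Keep basis-set superposition in mind: with a double-zeta basis, partners that sit close use each other's basis functions, so the complex and the saddle point both come out a few kcal/mol too low relative to the separated molecules.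

Where does the step lead? We note a -45.6 kcal/mol reaction energy at B3LYP-D3(BJ)/def2-SVP in the gas phase, in electronic energy, between the minima at the two ends of the path. We also write a -54.8 kcal/mol reaction energy at ωB97M-V/def2-TZVP//B3LYP-D3(BJ)/def2-SVP in the gas phase, in electronic energy, between the minima at the two ends of the path.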